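Three bonds as drawn are at stake in `C[CH2:2][O:1][CH:5](N)[N:7]=O>>N[CH:5]=[O:1].C[CH2:2][N:7]=O`. C2-N7 forms. C2-O1 breaks, and C5-N7 breaks as well. Between them lies C5-O1, which rises to a double bond.

What does that mean for the molecule? In `C[CH2:2][O:1][CH:5](N)[N:7]=O` the carbon C5 carries an amino group, the ethoxy oxygen O1 and the nitroso nitrogen N7. The ethyl group hangs on O1 through its methylene carbon C2. The ethyl group has to leave the oxygen and arrive at the nitrogen, while the nitrogen lets go of C5. What remains around C5 is `NC=O`, and the ethyl group with its new nitrogen partner is `CCN=O`.

How are the reacting atoms arranged while this happens? O1, C2, N7 and C5 are the atoms involved, and at the saddle point they form a ring of four atoms.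

How high is such a saddle point, and from where is the height counted? The convention comes before any energy: unless something else is named, an energy here is an electronic energy at B3LYP-D3(BJ)/def2-SVP in the gas phase, and a barrier is counted from the minimum at the reactant end of the path. The saddle point and the minima on both sides of it were optimised there, and every further level is a single point on those structures.

For the climb at the geometry's own level the calculation finds a barrier of 49.7 kcal/mol in electronic energy above the minimum at the reactant end of the path at B3LYP-D3(BJ)/def2-SVP in the gas phase. At the end of the path stands a reaction energy of -19.5 kcal/mol in electronic energy between the minima at the two ends of the path at B3LYP-D3(BJ)/def2-SVP in the gas phase.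

What is left when the dispersion term is taken away and all else is kept? The single points yield a barrier of 50.5 kcal/mol in electronic energy above the minimum at the reactant end of the path at B3LYP/def2-SVP//B3LYP-D3(BJ)/def2-SVP in the gas phase. For the two ends they yield a reaction energy of -20.4 kcal/mol in electronic energy between the minima at the two ends of the path at B3LYP/def2-SVP//B3LYP-D3(BJ)/def2-SVP in the gas phase. As for the term itself, at B3LYP-D3(BJ)/def2-SVP, in electronic energy, the D3(BJ) dispersion term moves the barrier, counted from the minimum at the reactant end of the path, by 0.8 kcal/mol, which counts as about the same.

What does the remaining level, which differs in both parts of its name, make of the same structures? Here the computed value is a barrier of 60.4 kcal/mol in electronic energy above the minimum at the reactant end of the path at M06-2X/def2-TZVP//B3LYP-D3(BJ)/def2-SVP in the gas phase. Between the end points it is a reaction energy of -14.3 kcal/mol in electronic energy between the minima at the two ends of the path at M06-2X/def2-TZVP//B3LYP-D3(BJ)/def2-SVP in the gas phase. How large is the shift against the geometry's own level, and which way does it go? For this saddle point, in electronic energy in the gas phase, the change from B3LYP-D3(BJ)/def2-SVP to M06-2X/def2-TZVP//B3LYP-D3(BJ)/def2-SVP raises the barrier, counted from the minimum at the reactant end of the path, by 10.7 kcal/mol.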